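Look at the drawing with me before anything else. The reactant is `CNNC(C)(O)OC`, with labels `C[O:4][C:3](C)(O)[NH:7][NH:6]C`. Carbon C3 carries four different things: a methyl group, a hydroxyl group, the methoxy oxygen O4 and the nitrogen N7. N7 bears one hydrogen and is joined to a second nitrogen, N6, which bears a hydrogen and a methyl group. The product is `C[NH:6][C:3](C)(O)[NH:7][O:4]C`. What has to happen to get there? C3-O4 breaks and N7-N6 breaks; C3-N6 forms and N7-O4 forms. The four reacting atoms, C3, O4, N7 and N6, make a ring of four atoms at the transition state. You also see that the molecule has no formal charge and that no second molecule takes part.

What would you expect from that alone? A forecaster who saw only the structures reasoned as follows. The forecaster argued that the lone pairs on the neighbours of C3 should steady positive charge on that carbon, so that the bond to the methoxy oxygen could stretch at bearable cost. It reasoned that the oxygen would then have to attack N7 and push N6 off. The forecaster thought that the nitrogen-nitrogen bond would give way afterward, and that the new bonds would arrive with it in a second phase. The path was therefore expected to run in two stages over one saddle point. The forecaster pictured that saddle point near the middle of the change. The forecaster judged that a four-centre exchange should be costly, and that the barrier would stay high despite the help at carbon.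

Now walk the path from the reactant end. Two conventions, so that you know what you are reading: unless something else is named, an energy here is an electronic energy at B3LYP-D3(BJ)/def2-SVP in the gas phase, and a barrier is counted from the minimum at the reactant end of the path. Also, charges are IAO charges and bond orders are Wiberg bond orders in the IAO basis.

Where do the four atoms stand at the start of the stretch? Keep your eye on the two old bonds and on the two gaps that must close: 2% into the stretch of the path in which the bonds change, the electronic energy at B3LYP-D3(BJ)/def2-SVP in the gas phase stands at 25.6 kcal/mol above the minimum at the reactant end of the path; C3-N6 is 2.25 Å long (bond order 0.03), N7-O4 is 2.36 Å long (0.03), C3-O4 is 1.70 Å long (0.75), N7-N6 is 1.41 Å long (1.00).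

Which of the old bonds gives way when? Concerning the sequence, the blind forecast that C3-O4 would change before N7-N6 along the path holds: along the path C3-O4 changes before N7-N6. Two markers let you place these bonds on the path: C3-O4 reaches half of its change at 25% of the stretch of the path in which the bonds change, and N7-N6 reaches half of its change at 66% of that stretch. For the carbon centre itself, along the path C3-O4 changes before C3-N6. And the oxygen, once off carbon, has to find its nitrogen: along the path N7-O4 lags behind C3-O4.

Does that spread split the path into separate phases? The blind forecast that the path would run in two stages does not hold: the path runs in one stage.

Where is the top? In the calculation, the transition state lies at 54% of the stretch of the path in which the bonds change. On its position, the blind forecast that the transition state would be central holds: judged by how far the bond changes have come, the transition state is central. Look at the geometry there, at the oxygen between its two partners and at N6 between its own: 54% into the stretch of the path in which the bonds change, the electronic energy at B3LYP-D3(BJ)/def2-SVP in the gas phase stands at 82.3 kcal/mol above the minimum at the reactant end of the path; C3-N6 is 1.67 Å long (bond order 0.61), N7-O4 is 2.24 Å long (0.15), C3-O4 is 2.37 Å long (0.07), N7-N6 is 1.61 Å long (0.76).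

How high is it? The path's own level yields an 82.3 kcal/mol barrier in electronic energy above the minimum at the reactant end of the path at B3LYP-D3(BJ)/def2-SVP in the gas phase. A single-point energy on the same geometry comes out as an 85.2 kcal/mol barrier in electronic energy above the minimum at the reactant end of the path at ωB97M-V/def2-TZVP//B3LYP-D3(BJ)/def2-SVP in the gas phase. As to the height, the blind forecast of 58.0 kcal/mol for the barrier in electronic energy above the minimum at the reactant end of the path at B3LYP-D3(BJ)/def2-SVP in the gas phase came out 24.3 kcal/mol too low.

Now go on to the far end of the stretch and check each of the four bonds once again against the product as drawn: 100% into the stretch of the path in which the bonds change, the electronic energy at B3LYP-D3(BJ)/def2-SVP in the gas phase stands at 35.2 kcal/mol above the minimum at the reactant end of the path; C3-N6 is 1.45 Å long (bond order 0.97), N7-O4 is 1.64 Å long (0.84), C3-O4 is 2.44 Å long (0.01), N7-N6 is 2.17 Å long (0.10).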